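`CO[C:7](=[O:9])[N-:4][N+:2]#[C:3]c1c(F)c(F)c(F)c(F)c1F`

One group differs between the two reactions: the aryl group on C3. In one member it is pentafluorophenyl, in the other 3-(trifluoromethyl)phenyl, and nothing else in the structures is changed. The pentafluorophenyl member runs as `CO[C:7](=[O:9])[N-:4][N+:2]#[C:3]c1c(F)c(F)c(F)c(F)c1F>>CO[c:7]1[o:9][c:3](-c2c(F)c(F)c(F)c(F)c2F)[n:2][n:4]1`, and the 3-(trifluoromethyl)phenyl member starts from `COC(=O)[N-][N+]#Cc1cccc(C(F)(F)F)c1` and ends as `COc1nnc(-c2cccc(C(F)(F)F)c2)o1`.

Where does the change sit relative to the reacting atoms? C3 is the carbon that bears the group, and it is also one end of the new bond: C3-O9 forms and closes a ring of C3, O9, C7, N4 and N2. Along the same ring, C7-O9 drops to a single bond, N4-C7 rises to a double bond, and C3-N2, drawn triple in the reactant, is drawn double in the product. The changed group stands directly on an atom that gains a bond. Two things are open. What does the swap do to the barrier? And what differs at the transition state?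

How high is the barrier in each member? As for how energies are counted, unless something else is named, an energy here is an electronic energy at ωB97M-V/def2-TZVP on geometries from B3LYP-D3(BJ)/def2-SVP in the gas phase and a barrier is counted from the minimum at the reactant end of the path. In the calculation, from the pentafluorophenyl member to the 3-(trifluoromethyl)phenyl member the barrier in electronic energy above the minimum at the reactant end of the path at ωB97M-V/def2-TZVP//B3LYP-D3(BJ)/def2-SVP in the gas phase goes down by 1.3 kcal/mol, from 8.3 kcal/mol to 7.0 kcal/mol.

What do the two transition states look like? For the charges below, the charges are IAO charges and the bond orders are of Wiberg's kind, in the IAO basis, at B3LYP-D3(BJ)/def2-SVP. For the position on the path, the transition state is early in both members.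

The bond to ask about is the one at the carbon that carries the changed group. How long is C3-O9 at each saddle point? In the optimised structures, C3-O9 at the transition state of the pentafluorophenyl member, 2.15 Å, is shorter than that bond at the transition state of the 3-(trifluoromethyl)phenyl member, 2.23 Å.

What charge sits on the two ends of that bond? Turning to the carbon bearing the changed group, the charge on C3 at the transition state of the pentafluorophenyl member, 0.16 e, is more negative than that at the transition state of the 3-(trifluoromethyl)phenyl member, 0.20 e. At the oxygen end, the charge on O9 at the transition state of the pentafluorophenyl member, -0.48 e, and that at the transition state of the 3-(trifluoromethyl)phenyl member, -0.48 e, are about the same.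

Where does each step end? The product in both members holds the closed ring, with the methoxy group on C7 and the aryl group on C3. By the calculation, the reaction energy in electronic energy between the minima at the two ends of the path at ωB97M-V/def2-TZVP//B3LYP-D3(BJ)/def2-SVP in the gas phase for the 3-(trifluoromethyl)phenyl member, -34.3 kcal/mol, is lower than that for the pentafluorophenyl member, -26.9 kcal/mol.

How far does the barrier hang on the level? The level of the geometries has its own numbers. There the pentafluorophenyl member shows a 12.0 kcal/mol barrier in electronic energy above the minimum at the reactant end of the path at B3LYP-D3(BJ)/def2-SVP in the gas phase for the pentafluorophenyl member. The 3-(trifluoromethyl)phenyl member comes to an 8.9 kcal/mol barrier in electronic energy above the minimum at the reactant end of the path at B3LYP-D3(BJ)/def2-SVP in the gas phase for the 3-(trifluoromethyl)phenyl member.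

Does the C3-O9 distance at the transition state go along with the barrier here?

In this pair the lower barrier in electronic energy above the minimum at the reactant end of the path at ωB97M-V/def2-TZVP//B3LYP-D3(BJ)/def2-SVP in the gas phase goes with the longer C3-O9 distance at the transition state.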